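I look first at the groups beside the moving part. Here is the molecule: `O=C1N[C:6]([CH:7]2[CH2:4][CH2:5][CH2:3][CH2:2][CH2:1]2)=NC21CCN(CC2)S(=O)(c1c2ccccc2ccc1)=O`. C6 sits on C7. C6 belongs to a five-membered ring and is bonded to both of its nitrogens. That ring also carries a carbonyl and a spiro junction to a piperidine. The piperidine nitrogen holds a sulfonyl group, and the sulfur holds a naphthalene. The moving part is the six-membered carbon ring C7-C1-C2-C3-C5-C4. No bond forms or breaks: this is a cyclohexane ring leaving its chair. I follow that ring atom by atom. The source of the energies and structures is OrbMol v2 (a neural network potential). C6 on C7 is axial in the starting chair. The path starts from this chair, which need not be the lower one.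

The forecaster took the bare ring as the baseline, where leaving a chair for a twist-boat carried a set cost and passed a half-chair-like barrier. The forecaster then saw that this start was not the best chair, with the trigonal carbon C6 suffering gauche contacts with the ring carbons and close contact with axial hydrogens. A flat group could turn its face toward those hydrogens, the forecaster reasoned, which made the penalty moderate and less than a branched alkyl group would pay. The twist-boat could offer C6 a roomy, nearly equatorial site, so much of that penalty seemed likely to be released on arrival, pulling the end-minus-start energy below the bare ring's value. The barrier was judged to fall too, but by less, as torsions at the half-chair were nearly eclipsed and C6 had only partly escaped. The spiro piperidine, the sulfonyl group and the naphthalene were treated as remote spectators. Rotation about the C6-C7 bond was thought likely to smooth the path a little without changing it much.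

A chair lies at the start and a twist-boat at the end. The total pucker of the ring moves from 0.56 Å through 0.58 Å at the saddle to 0.78 Å. The potential approximates ωB97M-V in def2-TZVPD. I now read the energies. Gas-phase electronic energy is meant, counted from the first minimum, except where stated. The climb gives a barrier of 11.2 kcal/mol in electronic energy. One starting conformer underlies the barrier. For the barrier in electronic energy the guess stood at 9.8 kcal/mol, 1.4 kcal/mol too low. I also log 11.0 kcal/mol as the free energy of activation at 298 K (low modes after Grimme). The end lies 5.1 kcal/mol above the start in electronic energy. The forecast of 4.5 kcal/mol for the end minus the start in electronic energy came out 0.6 kcal/mol too low. In free energy at 298 K, the end minus the start is 4.7 kcal/mol. I note a return barrier of 6.1 kcal/mol in electronic energy. The other chair lies beyond this step and was not calculated.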